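As drawn in `C[Si:9](C)(C)[N:7](c1ccncc1)[CH:6]=[O:1]>>C[Si:9](C)(C)[O:1]/[CH:6]=[N:7]/c1ccncc1`, nitrogen N7 carries three groups: a trimethylsilyl group through Si9, a pyridine ring through the ring carbon opposite the ring nitrogen, and a formyl group through C6. The formyl carbon C6 bears one hydrogen and a double bond to O1. Si9 bears three methyl groups besides its bond to N7. O1 has no bond to silicon in the reactant, yet it lies two bonds from N7 and three from Si9, with C6 as the one atom between nitrogen and oxygen. The reactant is a neutral molecule with no formal charge on any atom. In the reaction the silyl group passes from nitrogen to oxygen: Si9-O1 forms and Si9-N7 breaks. In the same step N7-C6 rises to a double bond and C6-O1 drops to a single bond. What is new in the product, an isomer of the reactant, is a silyl group on O1, which now links Si9 to C6, and a carbon-nitrogen double bond, with N7 now bearing C6 and the pyridine ring alone.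

31 reactions that we have computed ourselves make up a card (a summary in numbers, counted over reactions of one class) of this reaction's class: each is, as drawn, a 1,3-shift of a silyl group from nitrogen to oxygen; without exception they start from a carboxamide with a silyl group on nitrogen; they have 12 to 18 non-hydrogen atoms in all. A barrier counts from the minimum at the reactant end of the path; all energies are electronic, at ωB97M-V/def2-TZVP//B3LYP-D3(BJ)/def2-SVP in the gas phase. With 18.5 kcal/mol as their median, eight of ten of the card's barriers fall between 12.9 kcal/mol and 20.1 kcal/mol. For a member left out, the estimate by the others' median lies 2.6 kcal/mol from its calculated barrier on the mean; it comes within two kcal/mol for 55% of the members. For this reaction, left out of the count, the card says 18.5 kcal/mol. Computed for this reaction itself, the barrier is 18.1 kcal/mol. Among the card's barriers this one lies inside the span that holds eight of ten. The estimate missed by 0.4 kcal/mol, too high; that is smaller than the card's mean error of 2.6 kcal/mol. At the saddle point, in eight of ten of the card's reactions Si9-O1 measures between 1.99 Å and 2.06 Å; the card's estimate is 2.04 Å, the calculated length 2.06 Å; in eight of ten of the card's reactions Si9-N7 measures between 2.02 Å and 2.11 Å; the card's estimate is 2.08 Å, the calculated length 2.09 Å.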